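The groups at the reacting atoms can be read off the structures in `COC(=O)[c:7]1c(=O)o[cH:4][cH:1][cH:2]1.CC(=O)N[CH:8]=[CH2:3]>>COC(=O)[C@@:7]12C(=O)O[C@@H:4]([CH:1]=[CH:2]1)[C@H:8](NC(C)=O)[CH2:3]2`. As drawn, from left to right, this step is a Diels-Alder reaction of a 2-pyrone with an alkene. In the pyrone, C7 carries the methyl ester group and is bonded to the lactone carbonyl carbon of the ring, while C4 carries a hydrogen and is bonded to the ring oxygen. Between these two carbons lie C2 and C1, each with one hydrogen. The ring has six members, and written with alternating bonds it has its double bonds at C7-C2 and C1-C4. In the alkene partner, C8 carries one hydrogen and the nitrogen of an acetyl amide, and C3 is a methylene end. Two bonds form. C7-C3 forms between the ester-bearing carbon and the methylene end, and C4-C8 forms between the oxygen-bearing carbon and the nitrogen-bearing carbon. C3-C8 drops to a single bond. C7-C2 drops to a single bond, C1-C4 drops to a single bond, and C2-C1 rises to a double bond. New in the product is a carbocycle of six atoms, C7, C2, C1, C4, C8 and C3, bridged from C7 to C4 by the lactone carbonyl carbon and the oxygen, which gives a bicyclic skeleton. C7 now bears four carbons: the ester carbon, the lactone carbonyl carbon, C2 and C3. C4 now bears the oxygen, C1, C8 and its hydrogen. On geometries from B3LYP-D3(BJ)/def2-SVP throughout: electronic energies in the gas phase, with barriers from the separated molecules. 15.3 kcal/mol at B3LYP-D3(BJ)/def2-SVP, 19.9 kcal/mol at B3LYP-D3(BJ)/def2-TZVP: this step's barrier moves by +4.6 kcal/mol between the two. Its class, 180 steps computed alike, has a median of +4.8 kcal/mol for that change, with eight of ten from +4.0 kcal/mol to +6.1 kcal/mol: this step lies inside that span. A next step of this class computed alike: its barrier at B3LYP-D3(BJ)/def2-SVP plus the class's median, give or take 1.3 kcal/mol, is what to expect at B3LYP-D3(BJ)/def2-TZVP: it held in eight of ten or more of these steps. With nothing added this step's barriers at B3LYP-D3(BJ)/def2-SVP and at B3LYP-D3(BJ)/def2-TZVP lie 4.6 kcal/mol apart; the class's median added gives a sum of 20.1 kcal/mol, 0.2 kcal/mol away: within the allowance. This step belongs to the 180 steps counted.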